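`C[Si](C)(C)[C@H:6]1[CH:1]=[C:2](C(F)(F)F)[O:8]1>>C[Si](C)(C)/[CH:6]=[CH:1]/[C:2](C(F)(F)F)=[O:8]`

`Fc1cc(F)cc([C@@H:6]2[CH:1]=[C:2](C(F)(F)F)[O:8]2)c1>>Fc1cc(F)cc(/[CH:6]=[CH:1]/[C:2](C(F)(F)F)=[O:8])c1`

The two reactions shown share their class: either one, taken from left to right as drawn, is a four-electron ring opening of a 2H-oxete.

The single change between the two structures is the group on C6: the trimethylsilyl member carries a trimethylsilyl group there, and the 3,5-difluorophenyl member carries a 3,5-difluorophenyl group. The left-hand side of each reaction holds one molecule, a four-membered ring of C6, C1, C2 and O8. In that ring a double bond joins C1 and C2, a trifluoromethyl group stands on C2, and C6 bears one hydrogen beside the varied group. The right-hand side also holds one molecule, an open chain running from C6 through C1 and C2 to O8, which is now a carbonyl oxygen on C2. The drawn changes are the same in both members. O8-C6 breaks, and the ring is gone with it. C1-C6 rises to a double bond, O8-C2 rises to a double bond, and C2-C1 drops to a single bond. The varied group stands directly on C6, an atom whose bonds change, on both sides of each reaction. It is attached through silicon in the trimethylsilyl member and through a ring carbon in the 3,5-difluorophenyl member, whose two fluorine atoms lie further off. On the left-hand side, C6 is the ring atom bonded to O8 and C1. On the right-hand side, C6 is an end of the chain, and the group stands trans to C2 across C1-C6.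

Two reaction energies within 1.0 kcal/mol of each other are too close to call; otherwise the more negative one is named as the lower; the level B3LYP-D3(BJ)/def2-SVP and the gas phase are common to the four reaction energies; the same structures, optimised at B3LYP-D3(BJ)/def2-SVP, are used for both kinds of energy, and the harmonic frequencies come from that level; either member's reaction energy is a difference between the reactant and the product, each at its lowest located minimum: right-hand side less left-hand side; free energy is meant at 298.15 K, with each molecule as an ideal gas at 1 atm.

In electronic energy, -27.7 kcal/mol is computed as the reaction energy of the trimethylsilyl member, -32.5 kcal/mol as that of the 3,5-difluorophenyl member; the difference comes to 4.8 kcal/mol, and the lower value belongs to the 3,5-difluorophenyl member.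

In free energy the reaction energy of the trimethylsilyl member is -29.3 kcal/mol and that of the 3,5-difluorophenyl member -33.2 kcal/mol; the two differ by 3.9 kcal/mol, with the 3,5-difluorophenyl member the lower.

The difference, the 3,5-difluorophenyl member's reaction energy less the trimethylsilyl member's, is itself a reaction energy: that of a formal exchange, the 3,5-difluorophenyl member's reaction run forwards and the trimethylsilyl member's run backwards.

The trimethylsilyl member's reaction energy shifts by -1.6 kcal/mol between electronic energy and free energy; the 3,5-difluorophenyl member's shifts by -0.7 kcal/mol: the difference goes from -4.8 kcal/mol to -3.9 kcal/mol, a change of 0.9 kcal/mol.

For this class the count runs over 368 pairs, which draw on 264 reactions: signs aside, the median is 1.4 kcal/mol for a reaction energy's shift and 0.4 kcal/mol for a difference's change, and 0.7 kcal/mol bounds the change in eight pairs out of ten; ranking is possible in electronic energy for 303 pairs: in free energy the ranking comes out the same in 290, opposite in none, too close to call in 13; this pair is part of that count.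

If the pair is a new one of this class, estimate the difference in free energy by the one in electronic energy; eight times out of ten the two lie within 0.7 kcal/mol; in 290 of the 303 ranked pairs the lower member stays the same; one reaction energy alone shifts by 1.4 kcal/mol in the median, at least double the 0.4 kcal/mol of a difference; the accuracy of the harmonic treatment is not what these counts test.

Held against that rule, this pair's difference changes by 0.9 kcal/mol, outside the rule's 0.7 kcal/mol; and the 3,5-difluorophenyl member keeps the lower reaction energy from electronic energy to free energy.

How often such an estimate holds was counted on some computed cases of the class; for further cases it may hold less often.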